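The reactant end of the path holds two neutral molecules, each with all its bonds as drawn. One is `c1cc[n:1]cc1`, a six-membered ring of five carbons and the nitrogen N1, which is bonded to two ring carbons and to nothing else. The other is `C1C[CH:5]([Cl:6])C1`, a four-membered ring of carbons in which C5 carries the chlorine Cl6 and one hydrogen. The reaction as drawn is `c1cc[n:1]cc1.C1C[CH:5]([Cl:6])C1>>c1cc[n+:1]([CH:5]2CCC2)cc1.[Cl-:6]`. As drawn, from left to right, this step is a Menshutkin-type alkylation of an azine at nitrogen by an alkyl halide.

Setting the two sides next to each other, both rings survive and two bonds change. N1-C5 forms, and it joins the two rings. C5-Cl6 breaks. C5 keeps its hydrogen and its two ring neighbours, and N1 takes the place of Cl6 on it. On the product side stand `c1cc[n+:1]([CH:5]2CCC2)cc1`, in which N1 has three neighbours and a positive formal charge, and `[Cl-:6]`, a lone chloride anion with a negative formal charge. C5 is now the ring carbon by which the four-membered ring is attached to N1. Two neutral molecules have become a pair of ions.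

Two conventions are needed to follow the route between these two sides. Unless something else is named, an energy here is an electronic energy at B3LYP-D3(BJ)/ma-def2-SVP (with p functions on hydrogen) in a conductor-like polarizable continuum model of acetonitrile, and a barrier is counted from the complex of the two partners; the geometries were optimised in that medium too. Charges are IAO charges and bond orders are Wiberg bond orders in the IAO basis.

The distances to follow are those of N1-C5 and C5-Cl6. At 24% of the stretch of the path in which the bonds change the electronic energy at B3LYP-D3(BJ)/ma-def2-SVP (with p functions on hydrogen) in a conductor-like polarizable continuum model of acetonitrile is 16.7 kcal/mol above the complex of the two partners, with N1-C5 at 2.52 Å (bond order 0.10), C5-Cl6 at 2.27 Å (0.60).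

Where does the transition state lie? The transition state lies at 40% of the stretch of the path in which the bonds change. How high does the path reach there? The calculation gives a barrier in electronic energy above the complex of the two partners at B3LYP-D3(BJ)/ma-def2-SVP (with p functions on hydrogen) in a conductor-like polarizable continuum model of acetonitrile that comes to 19.2 kcal/mol. Beside it stands a barrier in electronic energy above the complex of the two partners at ωB97M-V/def2-TZVP//B3LYP-D3(BJ)/ma-def2-SVP (with p functions on hydrogen) in a conductor-like polarizable continuum model of acetonitrile that comes to 26.5 kcal/mol.

Do N1-C5 and C5-Cl6 change together, or one after the other? Along the path C5-Cl6 changes before N1-C5. Along the path the bonds change in one stage. Where along the path does each of the two bonds reach the midpoint of its change? C5-Cl6 reaches half of its change at 35% of the stretch of the path in which the bonds change, and N1-C5 reaches half of its change at 61% of that stretch. Which of the two bonds has come further at the transition state? At the transition state, N1-C5 is less advanced than C5-Cl6. How does the transition state rate as a whole, by the progress of its bonds? Judged by how far the bond changes have come at the transition state, 41% on average (under 40% early, over 60% late), the transition state is central; the per cent of the stretch says where it lies on the way, which is another measure.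

The path goes on beyond the transition state. The bonds to read again are N1-C5 and C5-Cl6. At 96% of the stretch of the path in which the bonds change the electronic energy at B3LYP-D3(BJ)/ma-def2-SVP (with p functions on hydrogen) in a conductor-like polarizable continuum model of acetonitrile is 6.4 kcal/mol below the complex of the two partners, with N1-C5 at 1.71 Å (bond order 0.81), C5-Cl6 at 3.07 Å (0.02). The point at 96% of that stretch is not the path's end: its energy stands 17.6 kcal/mol above the minimum at the product end of the path. For the step as drawn, the calculation has a reaction energy of -24.0 kcal/mol in electronic energy between the minima at the two ends of the path at B3LYP-D3(BJ)/ma-def2-SVP (with p functions on hydrogen) in a conductor-like polarizable continuum model of acetonitrile. With the geometries unchanged, a better level, ωB97M-V/def2-TZVP, gives this step a reaction energy of -16.1 kcal/mol.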